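Let us look at what the drawing gives us before any energy comes in. The nitrile imine `[CH:9]#[N+:8][NH-:2]` has two ends, the carbon C9 and the nitrogen N2, with N8 between them. Its partner, the alkene `C/[CH:1]=[CH:6]/C(OC)OC`, has a methyl group on C1 and a dimethoxymethyl group on C6, and that group is a single carbon bearing two methoxy groups. Here is the whole reaction on the board: `[CH:9]#[N+:8][NH-:2].COC(OC)/[CH:6]=[CH:1]/C>>COC(OC)[C@H:6]1[NH:2][N:8]=[CH:9][C@@H:1]1C`. C9-C1 forms and N2-C6 forms. C1-C6 drops to a single bond, N8-C9 drops from a triple to a double bond, and we end with a five-membered ring made of C1, C6, N2, N8 and C9.

Now we write the second reaction underneath: `[CH:9]#[N+:8][NH-:2].CCC/[CH:6]=[CH:1]/C>>CCC[C@H:6]1[NH:2][N:8]=[CH:9][C@@H:1]1C`. We change one thing, the group on C6, where a propyl chain now stands. That change sits directly on a reacting atom. C6 is the carbon that takes up the new bond to N2. The methyl group on C1 and the whole of the nitrile imine stay as they were.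

The forecaster reasoned that this dipole reacts mainly by giving electrons to the alkene. A propyl group should make the alkene slightly richer in electrons and a somewhat poorer partner. The dimethoxymethyl group should act as a mild acceptor through its two oxygens. It should pull density out of the double bond and leave C1 as the more electrophilic carbon, the site that C9 would attack. The forecaster pictured a weak contact from the hydrogen on N2 to one of the oxygens, a contact that the propyl chain could not offer. The branching next to C6 should cost something at the forming N2-C6 bond. The forecaster concluded that the electronic effect and the contact would outweigh that cost. The dimethoxymethyl member was expected to have the lower barrier, and the forecaster judged the size of the gap as well.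

Unless something else is named, an energy here is an electronic energy at ωB97M-V/def2-TZVP on geometries from B3LYP-D3(BJ)/def2-SVP in the gas phase and a barrier is counted from the separated molecules. On the ranking of the two barriers, the blind forecast that the dimethoxymethyl member would have the lower barrier holds: the barrier in electronic energy above the separated molecules at ωB97M-V/def2-TZVP//B3LYP-D3(BJ)/def2-SVP in the gas phase for the propyl member, 9.7 kcal/mol, is higher than that for the dimethoxymethyl member, 7.7 kcal/mol. The blind forecast of 2.0 kcal/mol for the gap by which the dimethoxymethyl member would lie below the other, both barriers taken in electronic energy above the separated molecules at ωB97M-V/def2-TZVP//B3LYP-D3(BJ)/def2-SVP in the gas phase, came out exactly right, which counts as a hit. Going from the dimethoxymethyl group on C6 to the propyl group, the barrier in electronic energy above the separated molecules at ωB97M-V/def2-TZVP//B3LYP-D3(BJ)/def2-SVP in the gas phase of the propyl member lies 2.0 kcal/mol above that of the dimethoxymethyl member.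

Now we turn to the transition states themselves, where the five reacting atoms form a ring. By bond order is meant the Wiberg bond order in the IAO basis, at B3LYP-D3(BJ)/def2-SVP. We look at N2-C6, the new bond at the carbon we changed, and then at C9-C1, the new bond at the methyl end. At the transition state of the dimethoxymethyl member, C9-C1 and N2-C6 are about equally far along. Setting the two members side by side, the two members are about the same in the mean share of their change in bond order that the two forming bonds have made, the share of its change in bond order that C9-C1 has made, the share of its change in bond order that N2-C6 has made and the synchronicity, all at the transition state. Along the path, the transition state is early in both members.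

At the end of the step we have the two rings, `COC(OC)[C@H]1NN=C[C@@H]1C` and `CCC[C@H]1NN=C[C@@H]1C`. The reaction energy in electronic energy between the separate, relaxed molecules of the two sides at ωB97M-V/def2-TZVP//B3LYP-D3(BJ)/def2-SVP in the gas phase for the dimethoxymethyl member, -70.0 kcal/mol, is lower than that for the propyl member, -68.1 kcal/mol. Back at the barriers, the barrier in electronic energy above the separated molecules at B3LYP-D3(BJ)/def2-SVP in the gas phase for the propyl member, 6.5 kcal/mol, is higher than that for the dimethoxymethyl member, 4.1 kcal/mol.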